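Which groups sit on or next to the reacting atoms? The step is drawn as `CC[C:6](=[O:1])[CH:9]=[C:7]=[O:10].[CH2:8]=[O:5]>>CC[C:6]1=[CH:9][C:7](=[O:10])[O:5][CH2:8][O:1]1`.

As drawn, from left to right, this step is a [4+2] cycloaddition of an alpha-oxoketene with a carbonyl compound to a 1,3-dioxin-4-one.

What does each molecule on the left carry? In `CC[C:6](=[O:1])[CH:9]=[C:7]=[O:10]`, an ethyl group sits on the carbonyl carbon C6, whose oxygen is O1. C9, bonded to C6, bears one hydrogen and is double-bonded to C7, the ketene carbon, which holds O10. The other molecule, `[CH2:8]=[O:5]`, is formaldehyde: C8 bears two hydrogens and is double-bonded to O5.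

What stands on the right? The one product, `CC[C:6]1=[CH:9][C:7](=[O:10])[O:5][CH2:8][O:1]1`, is a six-membered ring of C6, C9, C7, O5, C8 and O1, with O10 as a carbonyl oxygen on C7.

Which bonds are new, and which are gone? O1-C8 forms, and C7-O5 forms. No bond breaks.

What happens to the bonds between atoms that stay joined? C6-C9 rises to a double bond. O1-C6 drops to a single bond, C9-C7 drops to a single bond, and C8-O5 drops to a single bond.

The two levels differ in how the energy is computed, not in the structures: the geometries are those of B3LYP-D3(BJ)/def2-SVP; all energies are electronic energies in the gas phase; a reaction energy is the difference between the separate, relaxed molecules of the two sides.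

This step's reaction energy is -32.2 kcal/mol at B3LYP/def2-SVP and -36.2 kcal/mol at B3LYP-D3(BJ)/def2-SVP: the reaction energy shifts by -4.0 kcal/mol.

Within the class, over 473 counted steps, the shift has a median of -6.1 kcal/mol, eight of ten from -7.6 kcal/mol to -4.3 kcal/mol; this step, one of those counted, lies over that span.

On a further step of the class, take 6.1 kcal/mol off its reaction energy at B3LYP/def2-SVP to estimate the one at B3LYP-D3(BJ)/def2-SVP; 1.8 kcal/mol is the margin (how far that span reaches from its median); the margin tells how well the one level can stand in for the other in this class, not how accurate either is.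

Applied to this step, the rule turns -32.2 kcal/mol into -38.3 kcal/mol (less 6.1 kcal/mol), against -36.2 kcal/mol at B3LYP-D3(BJ)/def2-SVP; the difference, 2.1 kcal/mol, is outside the margin.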